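What actually happens along the path when this azomethine ylide meets the alkene that carries a cyclopropyl group, and how high is the barrier on the way?

Let us take it slowly and start at the reactant end of the path, with the two partners as drawn, and with the whole step beside them: `C/[N+:2]([CH2-:8])=[CH:4]/[C:3](C)=O.C1CC1[CH:7]=[CH2:1]>>C[N:2]1[CH2:8][C@H:7](C2CC2)[CH2:1][C@@H:4]1[C:3](C)=O`

The step drawn here, read from left to right, is a 1,3-dipolar cycloaddition of an azomethine ylide to an alkene.

Read the left side atom by atom. In the ylide, N2 carries a formal positive charge and a methyl group. It is joined to C8, a methylene end with a formal negative charge, and by a double bond to C4. C4 holds one hydrogen and the carbonyl carbon C3, which bears the oxygen and a second methyl group. In the alkene, C7 bears the cyclopropyl group and is doubly bonded to C1, a methylene end.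

Now read the right side in the same way. C4 is joined to C1 and C8 is joined to C7, so a ring closes through N2. Walk round it: N2, C8, C7, C1, C4, and back to N2. The drawn product holds a five-membered ring with one nitrogen in it. Two bonds form, C4-C1 and C8-C7. C1-C7 and N2-C4 each drop to a single bond. In the product neither N2 nor C8 carries a formal charge. The cyclopropyl group stays on C7, and the carbonyl group stays on C4.

Two conventions for our walk along the path. By bond order is meant the Wiberg bond order in the IAO basis. Unless something else is named, barriers are counted from the complex of the two partners and given in electronic energy, in the gas phase, at B3LYP-D3(BJ)/def2-SVP.

Keep your eye on the pair C4-C1 and the pair C8-C7. Once 25% of the stretch of the path in which the bonds change lies behind, the electronic energy at B3LYP-D3(BJ)/def2-SVP in the gas phase has come to 6.9 kcal/mol above the complex of the two partners; C4-C1 measures 2.65 Å (bond order 0.11), C8-C7 measures 2.51 Å (0.15).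

Where does the transition state lie? The transition state comes at 44% of the stretch of the path in which the bonds change.

How high does it stand? The calculation gives a barrier of 9.7 kcal/mol above the complex of the two partners, in electronic energy at B3LYP-D3(BJ)/def2-SVP in the gas phase. Beside it stands a barrier of 11.7 kcal/mol above the complex of the two partners, in electronic energy at ωB97M-V/def2-TZVP//B3LYP-D3(BJ)/def2-SVP in the gas phase.

This transition state has the exo shape, with the cyclopropyl group as the reference group on the alkene, and it is s-cis at the carbonyl group on C4.

How far have the bond changes come at that point? Judged by how far the bond changes have come at the transition state, 32% on average (under 40% early, over 60% late), the transition state is early; the per cent of the stretch says where it lies on the way, which is another measure. Along the path the bonds change in one stage.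

Now look once more at C4-C1 and C8-C7, this time on the product side of the transition state. Once 98% of the stretch of the path in which the bonds change lies behind, the electronic energy at B3LYP-D3(BJ)/def2-SVP in the gas phase has come to 26.5 kcal/mol below the complex of the two partners; C4-C1 measures 1.76 Å (bond order 0.86), C8-C7 measures 1.60 Å (0.94).

From the point at 98% of that stretch the energy has 10.5 kcal/mol yet to fall to the minimum at the product end of the path. The calculation finds a reaction energy that comes to -37.0 kcal/mol between the minima at the two ends of the path, in electronic energy at B3LYP-D3(BJ)/def2-SVP in the gas phase. On the same geometries the more reliable ωB97M-V/def2-TZVP gives this step a reaction energy of -45.2 kcal/mol.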